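How far along are the two new ring bonds when this step passes its transition state?

The drawn reaction: `O=[N+]([O-])c1cccc([C:2]#[N+:5][O-:3])c1.FC(F)(F)[C:9]#[CH:8]>>O=[N+]([O-])c1cccc(-[c:2]2[n:5][o:3][cH:8][c:9]2C(F)(F)F)c1`.

The step drawn here, read from left to right, is a 1,3-dipolar cycloaddition of a nitrile oxide to an alkyne.

Partner A is `O=[N+]([O-])c1cccc([C:2]#[N+:5][O-:3])c1`, which bears C2, O3 and N5, and partner B is `[CH:8]#[C:9]C(F)(F)F`, which bears C8 and C9.

Reading the structures: in partner A, C2 is triple-bonded to N5, which has the formal plus charge, and O3 sits on N5 with the formal minus charge. The benzene ring on C2 also bears a nitro group, meta to it. In partner B, C8 and C9 share a triple bond. C8 carries the hydrogen, and C9 carries the trifluoromethyl group. Two bonds have to form, C2-C9 and O3-C8. The product has a five-membered ring made of C2, N5, O3, C8 and C9, with the trifluoromethyl group on the ring carbon next to the one bearing the aryl group.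

Open questions: how long are the new bonds at the saddle point, and does one of them run ahead? What has happened by then to N5-O3, C2-N5 and C9-C8? Which partner gives up electrons? How high is the climb, and where does the step end?

Lengths next. The optimised saddle point has 2.31 Å for C2-C9 and 2.20 Å for O3-C8 at the transition state. At the other end of the path stand a C2-C9 distance of 1.44 Å at the product end of the path and an O3-C8 distance of 1.33 Å.

For bond progress, note the convention: charges are IAO charges and bond orders are Wiberg bond orders in the IAO basis, at B3LYP-D3(BJ)/def2-SVP. The bond order of C2-C9 at the transition state, 0.24, and that of O3-C8, 0.24, are about the same. On average the two forming bonds stand at 20% of their change in bond order at the transition state, and at the transition state, C2-C9 and O3-C8 are about equally far along. The bonds already present carry N5-O3 with a bond order of 1.43 at the transition state, C2-N5 with a bond order of 2.11 and C9-C8 with a bond order of 2.58. The transition state is early, and along the path the bonds change in one stage.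

Now the electrons. Setting the two orbital pairings side by side, the gap from the HOMO of partner B to the LUMO of partner A at B3LYP-D3(BJ)/def2-SVP, 5.9 eV, is smaller than the gap from the HOMO of partner A to the LUMO of partner B at B3LYP-D3(BJ)/def2-SVP, 6.8 eV. Counting the charge on each partner, partner A has given up 0.06 e of charge at the transition state, and partner B has taken up 0.06 e of charge at the transition state. O3 itself carries a charge of -0.35 e on O3 at the reactant end of the path and a charge of -0.27 e on O3 at the transition state.

Last, the energies. Unless something else is named, barriers are counted from the separated molecules and given in electronic energy, in the gas phase, at ωB97X-D/def2-SVP//B3LYP-D3(BJ)/def2-SVP. The calculation puts the climb at a barrier of 10.5 kcal/mol at ωB97X-D/def2-SVP//B3LYP-D3(BJ)/def2-SVP in the gas phase, in electronic energy, above the separated molecules. The step ends at a reaction energy of -92.9 kcal/mol at ωB97X-D/def2-SVP//B3LYP-D3(BJ)/def2-SVP in the gas phase, in electronic energy, between the separate, relaxed molecules of the two sides. With the geometries unchanged, a better level, ωB97M-V/def2-TZVP, gives this step a reaction energy of -89.5 kcal/mol.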